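Which bonds change when this tetrazole gives up dinitrogen, and what sits at the atoms that react?

Take the step as drawn, `FC(F)(F)c1cccc(-[n:9]2[n:1][n:5][c:3](C(F)(F)F)[n:2]2)c1>>FC(F)(F)c1cccc([N-:9][N+:2]#[C:3]C(F)(F)F)c1.[N:1]#[N:5]`: an aryl group sits on N9 and a trifluoromethyl group sits on C3. As drawn, from left to right, this step is a loss of dinitrogen from a 2-substituted tetrazole to a nitrile imine.

Start with the reactant. Its ring has five atoms, four nitrogens and one carbon. N9 is bonded to N1 and N2, N1 is bonded to N5, and C3 stands between N5 and N2. Neither N1 nor N5 bears a substituent. The aryl group on N9 is a benzene ring with a second trifluoromethyl group at the meta position. The reactant carries no formal charge.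

Two bonds of the ring break: C3-N5 and N9-N1. N1 and N5 leave as a pair and make up the second product, dinitrogen, a neutral molecule drawn with a triple bond between N1 and N5. The other product is an open chain that runs from the aryl group through N9, N2 and C3 to the trifluoromethyl group. In this chain, C3-N2 is drawn as a triple bond. N2 bears a formal positive charge and N9 a formal negative charge. C3 has three neighbours in the reactant and two in the chain, and N9 likewise has three and then two.

Every structure stays as optimised in the gas phase; a solvent model changes the energy alone; every barrier here is an electronic energy at B3LYP-D3(BJ)/def2-SVP; the zero of every barrier is the reactant at its lowest located minimum. The barrier of this step is 39.2 kcal/mol in the gas phase, 41.8 kcal/mol in a conductor-like polarizable continuum model of acetonitrile: a change of +2.6 kcal/mol. Among the steps counted for the class, 274 in all, the median shift of the barrier is +3.0 kcal/mol; eight of ten lie between +1.0 kcal/mol and +3.6 kcal/mol; this step is one of the counted; it lies within that span. If a further step of this class is in question, the estimate of the barrier in the conductor-like model of acetonitrile is the value in the gas phase plus 3.0 kcal/mol, the margin being 2.0 kcal/mol, the span's greatest distance from the median; the margin is as wide as the shift scatters in the class and says nothing of a model's accuracy; the margin of this class is larger than half of its median shift (2.0 kcal/mol against 3.0 kcal/mol): in eight of ten counted steps the barrier shifts the same way, by +1.0 kcal/mol at one end and +3.6 kcal/mol at the other. Worked through for this step, 39.2 kcal/mol plus 3.0 kcal/mol equals 42.2 kcal/mol; in the conductor-like model of acetonitrile the calculation finds 41.8 kcal/mol; the two lie 0.4 kcal/mol apart, inside the margin; without the 3.0 kcal/mol of the rule the gap is 2.6 kcal/mol.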